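Picture what the forecaster had in front of it: two drawn reactants, one drawn product, the list of bonds that change, and the question. It had no geometry, no energy, no charge from any calculation. Here is the whole step as drawn: `[CH:2]#[N+:1][NH-:4].CCC[CH:8]=[CH2:9]>>CCC[C@H:8]1[CH:2]=[N:1][NH:4][CH2:9]1`. Before we go on, let us fix the names: partner A is `[CH:2]#[N+:1][NH-:4]`, which bears N1, C2 and N4, and partner B is `[CH2:9]=[CH:8]CCC`, which bears C8 and C9.

What can you read off the drawing yourself? C2-C8 forms and N4-C9 forms, and that makes a ring of five atoms in the product. The propyl chain sits on C8, while C9 is a methylene end. N4 carries a formal negative charge in the reactant and N1 a formal positive one. That is all the paper gives you.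

Now, how did the forecaster get from there to its guesses? The forecaster reasoned that both new bonds would develop in the same transition state. It thought that the carbon end of the dipole would pair best with the methylene carbon of the alkene, so the C2-C8 bond should be the longer of the two at the transition state. The forecaster argued that the nitrogen end with its formal negative charge should be a good partner for the methylene carbon, so N4-C9 was expected to be the shorter one. On the energy side, the forecaster reasoned that bending the dipole and deforming the alkene would both cost something. It thought that this dipole should nevertheless react readily with a plain alkene, and, mistakenly, that the barrier counted from the complex would include the price of bringing two molecules into one, a price that is mostly paid already in forming the complex. Finally, the forecaster judged that the ring closure should release a great deal of energy, and it inferred that the transition state would therefore sit early, with long forming bonds.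

So much for the drawing board. What does the saddle point look like? Start with the carbon-carbon contact: the optimised structure has a C2-C8 distance of 2.29 Å at the transition state. For this distance, the forecast of 2.38 Å for C2-C8 was 0.09 Å too long, which counts as a hit. And the contact from nitrogen to the methylene end? There the same geometry shows an N4-C9 distance of 2.42 Å. The forecast of 2.22 Å for N4-C9 was 0.20 Å too short. The guess that C2-C8 would be the longer forming bond and N4-C9 the shorter did not hold.

Lengths are one measure of how far a bond has come, and bond orders are another. A word on definitions comes before them: by bond order is meant the Wiberg bond order in the IAO basis, by charge the IAO charge, at B3LYP-D3(BJ)/def2-SVP. Set side by side, the bond order of C2-C8 at the transition state, 0.27, and that of N4-C9, 0.23, are about the same. Expressed as progress, the two forming bonds have made 25% of their change in bond order on average at the transition state. Where does that place the saddle point along the path? The blind forecast that the transition state would be early holds: this is an early transition state.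

That leaves the energy. You need the convention once, and here it is: the level is ωB97M-V/def2-TZVP//B3LYP-D3(BJ)/def2-SVP in the gas phase and the energies are given in free energy (low modes after Grimme, 1 atm), unless something else is named; a barrier is counted from the complex of the two partners. How much does the answer depend on the functional chosen? You can see the spread for yourself: the barrier in free energy (low modes after Grimme, 1 atm) above the complex of the two partners in the gas phase, always with the saddle point and the minima on both sides as optimised at B3LYP-D3(BJ)/def2-SVP, comes to 13.8 kcal/mol at B3LYP-D3(BJ)/def2-SVP, 13.8 kcal/mol at PBE0-D3(BJ)/def2-TZVP, 15.9 kcal/mol at ωB97X-D/6-311+G(d,p), 17.4 kcal/mol at ωB97X-D/def2-TZVP and 15.7 kcal/mol at ωB97M-V/def2-TZVP. The end of the path is also worth a look, and the calculation finds a -53.5 kcal/mol reaction energy in free energy (low modes after Grimme, 1 atm) between the minima at the two ends of the path at ωB97M-V/def2-TZVP//B3LYP-D3(BJ)/def2-SVP in the gas phase. The climb that the question asked about comes out as a barrier of 15.7 kcal/mol in free energy (low modes after Grimme, 1 atm) above the complex of the two partners at ωB97M-V/def2-TZVP//B3LYP-D3(BJ)/def2-SVP in the gas phase. Regarding that height, the blind forecast of 14.5 kcal/mol for the barrier in free energy (low modes after Grimme, 1 atm) above the complex of the two partners at ωB97M-V/def2-TZVP//B3LYP-D3(BJ)/def2-SVP in the gas phase was 1.2 kcal/mol too low, which counts as a hit.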